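The groups on and next to the reacting atoms can be read directly from the drawing: `O=c1o[cH:9][cH:7][cH:1][cH:2]1.Brc1ccc([CH:4]=[CH2:5])cc1>>O=C1O[C@H:9]2[CH:7]=[CH:1][C@@H:2]1[CH2:5][C@@H:4]2c1ccc(Br)cc1`. The step drawn here, read from left to right, is a Diels-Alder reaction of a 2-pyrone with an alkene.

The pyrone `O=c1[cH:2][cH:1][cH:7][cH:9]o1` is a six-membered ring of five carbons and one oxygen, and its ester group joins the carbonyl carbon to the ring oxygen. The four reacting carbons of this ring form the chain C2, C1, C7, C9. The two ends of that chain have different neighbours: C2 is bonded to the carbonyl carbon, and C9 to the ring oxygen. C1 and C7 each bear one hydrogen and no substituent. In the alternating drawing of the ring, C2-C1 and C7-C9 are the double bonds and C1-C7 is the single bond between them. The alkene `[CH2:5]=[CH:4]c1ccc(Br)cc1` has two unlike ends as well. C4 carries a phenyl ring with a bromine atom para to the point of attachment, and C5 is a methylene end with two hydrogens.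

Two bonds form: C2-C5 joins the carbonyl-side end of the chain to the methylene end, and C9-C4 joins the oxygen-side end to the carbon bearing the bromophenyl group. C1-C7 rises to a double bond, while C2-C1, C7-C9 and C5-C4 each drop to a single bond. No bond breaks, and the ester group stays in the molecule. New in the product `O=C1O[C@H:9]2[CH:7]=[CH:1][C@@H:2]1[CH2:5][C@@H:4]2c1ccc(Br)cc1` is a six-membered carbocycle through C2, C1, C7, C9, C4 and C5, bridged between C2 and C9 by the ester group. C2, C9 and C4 are each drawn as stereocentres bearing one hydrogen.

Gas phase, electronic energies, barriers from the separated molecules; the geometries come from B3LYP-D3(BJ)/def2-SVP. This step's barrier is 14.6 kcal/mol at B3LYP-D3(BJ)/def2-SVP and 18.5 kcal/mol at B3LYP-D3(BJ)/def2-TZVP: it moves by +3.9 kcal/mol. Eight of ten of the 36 steps of its class computed alike show a move between +3.5 kcal/mol and +6.1 kcal/mol, with a median of +4.8 kcal/mol: this step lies inside that span. Add the class's median to a barrier at B3LYP-D3(BJ)/def2-SVP: in eight of ten or more of these steps the sum lay within 1.3 kcal/mol of the barrier at B3LYP-D3(BJ)/def2-TZVP; on a next step of the class allow for as much. This step's own sum, 19.4 kcal/mol, misses its barrier at B3LYP-D3(BJ)/def2-TZVP by 0.9 kcal/mol: within the allowance; taken as it is, the barrier at B3LYP-D3(BJ)/def2-SVP misses that at B3LYP-D3(BJ)/def2-TZVP by 3.9 kcal/mol; this step is one of the 36 steps counted.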